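Two bonds have to be made in `O=c1o[c:5](-c2ccccc2)[cH:3][cH:8][cH:7]1.CS[C:2]#[CH:6]>>CS[C:2]1=[CH:6][C@H:7]2C(=O)O[C@:5]1(c1ccccc1)[CH:3]=[CH:8]2`: C7-C6 and C5-C2. As drawn, from left to right, this step is a Diels-Alder reaction of a 2-pyrone with an alkyne. What are you looking at on the left? The first molecule is a six-membered ring of five carbons and one oxygen. Walk round it from the ring oxygen: C5, which carries a phenyl group, then C3, C8 and C7, each with one hydrogen, then the carbonyl carbon, which closes the ring back to the oxygen. The alkyne is small: C2 carries a methylsulfanyl group, attached through sulfur, and C6 carries one hydrogen. Which ends meet? C7, the ring carbon next to the carbonyl carbon, joins C6, the alkyne end with the hydrogen. C5, the ring carbon next to the ring oxygen, joins C2, the alkyne end with the sulfur. And what has to be broken? No bond breaks outright in this step; the others only change order. C6-C2 goes from a triple bond to a double bond. C7-C8 and C3-C5 each drop to a single bond, and C8-C3 rises to a double bond. What is new in the product? A new six-membered ring runs through C5, C2, C6, C7, C8 and C3. C5 and C7 are now bridgeheads, linked by three two-atom bridges: C2 and C6, C3 and C8, and the ester group. C5 bears the phenyl group and the ring oxygen, and C7 bears its hydrogen and the carbonyl carbon. Electronic energies in the gas phase, barriers from the separated molecules; both levels on geometries from B3LYP-D3(BJ)/def2-SVP. This step's barrier is 15.8 kcal/mol at B3LYP-D3(BJ)/def2-SVP and 20.6 kcal/mol at ωB97M-V/def2-TZVP: it moves by +4.8 kcal/mol. Its class, 77 steps computed alike, has a median of +4.7 kcal/mol for that change, with eight of ten from +4.0 kcal/mol to +8.1 kcal/mol: this step lies inside that span. For a next step of this class computed alike: add the class's median to the barrier at B3LYP-D3(BJ)/def2-SVP and allow for 3.4 kcal/mol: in eight of ten or more of these steps the sum lay that near the barrier at ωB97M-V/def2-TZVP. For this step too the sum came within the allowance: 20.5 kcal/mol, 0.1 kcal/mol from its barrier at ωB97M-V/def2-TZVP; without the median added the miss is 4.8 kcal/mol; this step is one of the 77 steps counted.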